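`C1CC1[N+:4](=[CH2:8])[O-:5].CC[C:7](C)=[CH2:9]`

Today we look at one position: the group on N4. Four groups are tried there, cyclopropyl, ethyl, (methoxycarbonyl)methyl and allyl, and nothing else in the reaction is touched. Here is the cyclopropyl case, with the reacting atoms numbered: `C1CC1[N+:4](=[CH2:8])[O-:5].CC[C:7](C)=[CH2:9]>>CC[C@@:7]1(C)[CH2:8][N:4](C2CC2)[O:5][CH2:9]1`. Write the other three dipoles beside it: the ethyl one is `C=[N+]([O-])CC`, the (methoxycarbonyl)methyl one is `C=[N+]([O-])CC(=O)OC` and the allyl one is `C=CC[N+](=C)[O-]`. Each of them meets the same alkene, `C=C(C)CC`, and the numbers on the reacting atoms stay the same from member to member.

What does the drawing ask for? Two bonds form. C8-C7 joins the methylene end of the dipole to the alkene carbon that carries the methyl and the ethyl group, and O5-C9 joins the oxygen of the dipole to the methylene end of the alkene. C8-N4 drops to a single bond, and C7-C9 drops to a single bond. The formal charges drawn on N4 and O5 are gone in the product, `CC[C@]1(C)CON(C2CC2)C1`, a saturated ring of five atoms with nitrogen and oxygen side by side. At the transition state the reacting atoms form a ring of five atoms, in each of the four members.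

Now, where does the change sit? Outside that ring, on N4, the atom bonded to both C8 and O5. Neither of the new bonds has an end on N4. The atom of the group that is attached to N4 stands two bonds from C8 and two bonds from O5.

How do the four members sort out? Count outward from N4. In the ethyl, allyl and (methoxycarbonyl)methyl members, N4 carries a methylene carbon. In the cyclopropyl member it carries a ring carbon with one hydrogen on it, part of a ring of three atoms. Go one atom outward from that methylene and the three part ways: the ethyl member ends in a methyl group, the allyl member has a carbon-carbon double bond there, and the (methoxycarbonyl)methyl member has its ester group there. You can therefore pair them off: cyclopropyl and ethyl are the two saturated groups, while allyl and (methoxycarbonyl)methyl each hold a double bond next to the methylene.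

Two questions stay open. How high is the barrier for each member? And which other quantity changes from member to member along with it?

Before any energy, you need the convention. Here the level is ωB97M-V/def2-TZVP//B3LYP-D3(BJ)/def2-SVP in the gas phase, energies are told in electronic energy and a barrier is measured from the separated molecules, save where something else is named. The members are compared by their exo transition states, and the endo ones are left out.

Take the two saturated groups. How high is the climb for them? In the calculation, the barrier in electronic energy above the separated molecules at ωB97M-V/def2-TZVP//B3LYP-D3(BJ)/def2-SVP in the gas phase for the cyclopropyl member, 17.6 kcal/mol, and that for the ethyl member, 17.1 kcal/mol, are about the same. Now turn to the pair with a double bond in the group. Here the computed result is that the barrier in electronic energy above the separated molecules at ωB97M-V/def2-TZVP//B3LYP-D3(BJ)/def2-SVP in the gas phase for the allyl member, 18.0 kcal/mol, is higher than that for the (methoxycarbonyl)methyl member, 16.3 kcal/mol. Between them, the four barriers leave a range of 1.7 kcal/mol between the lowest and the highest value of the barrier in electronic energy above the separated molecules at ωB97M-V/def2-TZVP//B3LYP-D3(BJ)/def2-SVP in the gas phase in the series. Repeat the count with the energies from the geometry optimisation, and you arrive at a range of 1.8 kcal/mol between the lowest and the highest value of the barrier in electronic energy above the separated molecules at B3LYP-D3(BJ)/def2-SVP in the gas phase in the series.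

Now ask about one quantity at a time, and begin with the reaction energy. Where do the four members stand once the ring has closed? In rising order of the reaction energy in electronic energy between the separate, relaxed molecules of the two sides at ωB97M-V/def2-TZVP//B3LYP-D3(BJ)/def2-SVP in the gas phase: the (methoxycarbonyl)methyl member, -35.5 kcal/mol; the allyl member, -31.5 kcal/mol, and the cyclopropyl member, -31.1 kcal/mol, and the ethyl member, -30.5 kcal/mol, about the same.

Next we go from the energies to the saddle point itself, and a definition comes along. By bond order is meant the Wiberg bond order in the IAO basis, by charge the IAO charge, at B3LYP-D3(BJ)/def2-SVP.

With that in hand, how far have the two new bonds come at the transition state? Look at the saturated pair again: the two forming bonds have made 42% of their change in bond order on average at the transition state of the cyclopropyl member, while the two forming bonds have made 40% of their change in bond order on average at the transition state of the ethyl member. For the other pair, the two forming bonds have made 39% of their change in bond order on average at the transition state of the (methoxycarbonyl)methyl member, while the two forming bonds have made 41% of their change in bond order on average at the transition state of the allyl member.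

Where, then, does each saddle point stand on the path? The calculation places them like this: the transition state of the cyclopropyl member is central, and the transition state of the ethyl member is central. For the remaining two, the transition state of the allyl member is central, and the transition state of the (methoxycarbonyl)methyl member is early.

How evenly do the two forming bonds change? The saturated pair has a synchronicity of 0.93 at the transition state of the cyclopropyl member and a synchronicity of 0.94 at the transition state of the ethyl member. The other two members carry a synchronicity of 0.94 at the transition state of the (methoxycarbonyl)methyl member and a synchronicity of 0.95 at the transition state of the allyl member.

One quantity remains: charge. Start with O5, the oxygen of the dipole, and compare it from member to member. The optimised structures have -0.43 e on O5 at the transition state of the cyclopropyl member and -0.43 e on O5 at the transition state of the ethyl member. Beside these stand -0.44 e on O5 at the transition state of the (methoxycarbonyl)methyl member and -0.43 e on O5 at the transition state of the allyl member.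

Then go to C9, the alkene carbon at the other end of that new bond. The saturated pair shows -0.23 e on C9 at the transition state of the cyclopropyl member and -0.23 e on C9 at the transition state of the ethyl member. The pair with the double bond shows -0.23 e on C9 at the transition state of the (methoxycarbonyl)methyl member and -0.22 e on C9 at the transition state of the allyl member.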